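In `O=[N+]([O-])/[CH:7]=[CH:3]/[CH:6]=[CH2:5].CCC(=O)/[CH:8]=[CH:2]\C>>CCC(=O)[C@@H:8]1[CH2:5][CH:6]=[CH:3][C@H:7]([N+](=O)[O-])[C@@H:2]1C`, two bonds have to be made, C5-C8 and C7-C2. No bond is lost outright: C5-C6, C3-C7 and C8-C2 each drop to a single bond, while C6-C3 rises to a double bond. Read from the left, `[CH2:5]=[CH:6]/[CH:3]=[CH:7]/[N+](=O)[O-]` is a chain of four carbons, C7, C3, C6 and C5, with double bonds at C3-C7 and C5-C6 and a nitro group on C7. The partner `C/[CH:2]=[CH:8]\C(=O)CC` holds the double bond C8-C2, with a propanoyl group on C8 and a methyl group on C2. C5 joins C8 and C7 joins C2, so a ring closes. The product `CCC(=O)[C@@H:8]1[CH2:5][CH:6]=[CH:3][C@H:7]([N+](=O)[O-])[C@@H:2]1C` has the six ring carbons C8, C5, C6, C3, C7 and C2, and it keeps the nitro group on C7, the propanoyl group on C8 and the methyl group on C2.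

The step drawn here, read from left to right, is a Diels-Alder reaction.

At the saddle point the reacting atoms form a ring of six atoms, and its shape is endo, with propanoyl as the reference group, and the propanoyl carbonyl is s-cis to the double bond C8-C2. The saddle point and the minima on both sides were optimised at B3LYP-D3(BJ)/def2-SVP in gas phase. Every other level here is a single point on those structures. How high is the barrier at the level of the geometry? What barrier comes out at each of the other levels? What reaction energy belongs to each level? And how far does each barrier lie from the value at the geometry's own level?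

Here the level is B3LYP-D3(BJ)/def2-SVP in the gas phase, energies are told in electronic energy and a barrier is measured from the separated molecules, save where something else is named. For the optimised structures, the calculation gives a barrier of 10.8 kcal/mol at B3LYP-D3(BJ)/def2-SVP in the gas phase, in electronic energy, above the separated molecules. Exchanging only the basis set yields a barrier of 10.9 kcal/mol at B3LYP-D3(BJ)/6-31G(d)//B3LYP-D3(BJ)/def2-SVP in the gas phase, in electronic energy, above the separated molecules. Exchanging both functional and basis set in the next single point brings a barrier of 12.6 kcal/mol at PBE0-D3(BJ)/def2-TZVP//B3LYP-D3(BJ)/def2-SVP in the gas phase, in electronic energy, above the separated molecules. Keeping that basis set and exchanging the functional once again leads to a barrier of 16.0 kcal/mol at M06-2X/def2-TZVP//B3LYP-D3(BJ)/def2-SVP in the gas phase, in electronic energy, above the separated molecules.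

Now the reaction energies, in the same sequence. The optimised structures come with a -42.9 kcal/mol reaction energy at B3LYP-D3(BJ)/def2-SVP in the gas phase, in electronic energy, between the separate, relaxed molecules of the two sides. The single point with the exchanged basis set has a -42.0 kcal/mol reaction energy at B3LYP-D3(BJ)/6-31G(d)//B3LYP-D3(BJ)/def2-SVP in the gas phase, in electronic energy, between the separate, relaxed molecules of the two sides. Next stands a -46.7 kcal/mol reaction energy at PBE0-D3(BJ)/def2-TZVP//B3LYP-D3(BJ)/def2-SVP in the gas phase, in electronic energy, between the separate, relaxed molecules of the two sides. The last single point has a -44.5 kcal/mol reaction energy at M06-2X/def2-TZVP//B3LYP-D3(BJ)/def2-SVP in the gas phase, in electronic energy, between the separate, relaxed molecules of the two sides.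

That leaves the distance of each barrier from the value at the geometry's own level. Taking the single points once more in this sequence, with B3LYP-D3(BJ)/def2-SVP as the reference, B3LYP-D3(BJ)/6-31G(d)//B3LYP-D3(BJ)/def2-SVP moves the barrier, counted from the separated molecules, by no more than 0.1 kcal/mol, in electronic energy in the gas phase: the two values count as about the same. Next, with B3LYP-D3(BJ)/def2-SVP as the reference, PBE0-D3(BJ)/def2-TZVP//B3LYP-D3(BJ)/def2-SVP gives a barrier, counted from the separated molecules, that is 1.8 kcal/mol higher, in electronic energy in the gas phase. Finally, with B3LYP-D3(BJ)/def2-SVP as the reference, M06-2X/def2-TZVP//B3LYP-D3(BJ)/def2-SVP gives a barrier, counted from the separated molecules, that is 5.2 kcal/mol higher, in electronic energy in the gas phase.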